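The bonds of `O=[N+]([O-])c1cccc([N:7]=[N+:9]=[N-:6])c1.O=C1OC[CH:2]=[CH:1]1>>O=C1OC[C@H:2]2[N:7](c3cccc([N+](=O)[O-])c3)[N:9]=[N:6][C@@H:1]12` change in a ring of five reacting atoms at the saddle point: N7, N9, N6, C1 and C2. As drawn, from left to right, this step is a 1,3-dipolar cycloaddition of an azide to an alkene.

Which atoms join? N7 is the azide nitrogen bonded to the benzene ring, which carries a nitro group meta to it; N9 is the middle nitrogen and N6 the terminal one. In the five-membered ring of the other molecule, C1 is bonded to the carbonyl carbon and C2 to the methylene carbon. The drawn product answers the question: two bonds form, N7-C2 and N6-C1. C2-C1 drops to a single bond, as does N7-N9.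

The saddle point and the minima on both sides were optimised at B3LYP-D3(BJ)/def2-SVP in the gas phase, and every other level here is a single point on those geometries. How high is the barrier at the level of the geometries, and how large is the reaction energy? What follows is electronic energy at B3LYP-D3(BJ)/def2-SVP in the gas phase, with each barrier counted from the separated molecules, wherever nothing else is named. The calculation gives a 13.6 kcal/mol barrier above the separated molecules, in electronic energy at B3LYP-D3(BJ)/def2-SVP in the gas phase. For the whole step it finds a reaction energy of -23.3 kcal/mol between the separate, relaxed molecules of the two sides, in electronic energy at B3LYP-D3(BJ)/def2-SVP in the gas phase.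

What comes from PBE0-D3(BJ)/def2-SVP, a level with the basis set of the optimisation? On those geometries the calculation yields a 13.3 kcal/mol barrier above the separated molecules, in electronic energy at PBE0-D3(BJ)/def2-SVP//B3LYP-D3(BJ)/def2-SVP in the gas phase. Beside it stands a reaction energy of -30.5 kcal/mol between the separate, relaxed molecules of the two sides, in electronic energy at PBE0-D3(BJ)/def2-SVP//B3LYP-D3(BJ)/def2-SVP in the gas phase. From B3LYP-D3(BJ)/def2-SVP to PBE0-D3(BJ)/def2-SVP//B3LYP-D3(BJ)/def2-SVP the barrier, counted from the separated molecules, moves by 0.3 kcal/mol: the two values count as about the same; both barriers are in electronic energy in the gas phase.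

What of B3LYP/6-31G(d), a level with another basis set? On the same geometries it returns a 20.1 kcal/mol barrier above the separated molecules, in electronic energy at B3LYP/6-31G(d)//B3LYP-D3(BJ)/def2-SVP in the gas phase. For the two sides of the step it returns a reaction energy of -17.1 kcal/mol between the separate, relaxed molecules of the two sides, in electronic energy at B3LYP/6-31G(d)//B3LYP-D3(BJ)/def2-SVP in the gas phase. From B3LYP-D3(BJ)/def2-SVP to B3LYP/6-31G(d)//B3LYP-D3(BJ)/def2-SVP the barrier, counted from the separated molecules, rises by 6.5 kcal/mol; both barriers are in electronic energy in the gas phase.

And ωB97X-D/6-311+G(d,p), the remaining level? Once more on those geometries, the calculation arrives at an 18.4 kcal/mol barrier above the separated molecules, in electronic energy at ωB97X-D/6-311+G(d,p)//B3LYP-D3(BJ)/def2-SVP in the gas phase. The step as a whole comes to a reaction energy of -26.1 kcal/mol between the separate, relaxed molecules of the two sides, in electronic energy at ωB97X-D/6-311+G(d,p)//B3LYP-D3(BJ)/def2-SVP in the gas phase. From B3LYP-D3(BJ)/def2-SVP to ωB97X-D/6-311+G(d,p)//B3LYP-D3(BJ)/def2-SVP the barrier, counted from the separated molecules, rises by 4.8 kcal/mol; both barriers are in electronic energy in the gas phase.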